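An ethynyl group and a carbon with a formal negative charge sit side by side on one positively charged nitrogen in the reactant of this step: `C#[C:6]/[N+:9]([C-:4]=C)=[C:7](/C)O>>C#[C:6][C:4](=C)/[N:9]=[C:7](\C)O`. A carbon-carbon bond forms and a carbon-nitrogen bond breaks: this step and the other members of its class, steps that start from one molecule, taken from a public data set and computed anew, share this pattern of bonds. The class takes in which changing bonds share an atom and leaves out all else in a structure; in size the members go up to 10 non-hydrogen atoms. The reactant is an open chain of eight non-hydrogen atoms, neutral overall, with a formal positive charge on N9 and a formal negative charge on C4. N9 bears three carbons. C6 is the inner carbon of the ethynyl group and is joined to N9 by a single bond. C4 is joined to N9 by a single bond as well. C7 is joined to N9 by a double bond and carries a methyl group and a hydroxyl group. C4 holds no hydrogen, and its other bond is a double bond to a methylene end. The reacting carbons C4 and C6 are both bound to N9 and stand one atom apart. C4-C6 forms and N9-C6 breaks, so the ethynyl group passes from N9 to the neighbouring C4. In the product both formal charges are gone: C4 bears the ethynyl group, the methylene end and N9, and the neutral N9 bears C4 and C7 alone. Geometries from B3LYP-D3(BJ)/def2-SVP; on them electronic energies in the gas phase, barriers from the minimum at the reactant end of the path. At B3LYP/def2-SVP this step's barrier is 23.6 kcal/mol, at B3LYP-D3(BJ)/def2-SVP 24.1 kcal/mol: a move by +0.5 kcal/mol. For that change the class's median is +0.3 kcal/mol over 155 steps computed alike; eight of ten lie between -0.3 kcal/mol and +0.8 kcal/mol; this step lies inside that span. In the median the class hardly moves, by +0.3 kcal/mol: what matters is the allowance; for a next step of this class computed alike, add the class's median to its barrier at B3LYP/def2-SVP and allow 0.6 kcal/mol either way for the barrier at B3LYP-D3(BJ)/def2-SVP: it held in eight of ten or more of these steps. Left as it stands, this step's 23.6 kcal/mol at B3LYP/def2-SVP lies 0.5 kcal/mol from its barrier at B3LYP-D3(BJ)/def2-SVP; adding the median gives 23.9 kcal/mol and leaves 0.2 kcal/mol: within the allowance. This step belongs to the 155 steps counted.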